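Acetyl member: `CC(=O)[CH:2]=[N+:1]=[N-:6].C1CC1[C:9]#[CH:3]>>CC(=O)[C@@H:2]1[N:1]=[N:6][C:9](C2CC2)=[CH:3]1`. Ethyl member: `CC[CH:2]=[N+:1]=[N-:6].C1CC1[C:9]#[CH:3]>>CC[C@H:2]1[N:1]=[N:6][C:9](C2CC2)=[CH:3]1`. Taken from left to right as drawn, each of the two reactions is a 1,3-dipolar cycloaddition of a diazo compound to an alkyne.

Same in both members: the alkyne `C1CC1[C:9]#[CH:3]`, with its cyclopropyl ring on C9 and its hydrogen on C3, and the diazo chain of C2, N1 and N6. Left-hand side, each time: two separate molecules, the alkyne and a diazo compound, `CC(=O)[CH:2]=[N+:1]=[N-:6]` in the acetyl member and `CC[CH:2]=[N+:1]=[N-:6]` in the ethyl member, with a formal plus charge on N1 and a formal minus charge on N6. Right-hand side, each time: one neutral molecule holding a five-membered ring, running C2, N1, N6, C9, C3 and back to C2. Two bonds are new there, the same two in both members: C2-C3 forms and N6-C9 forms, and these close the ring. No bond is gone outright. C2-N1 drops to a single bond, and C3-C9, a triple bond on the left, is a double bond on the right. The one changed group sits on C2: an acetyl group in the acetyl member, an ethyl group in the ethyl member. C2 is itself an atom whose bonds change, so the group stands directly on such an atom, at the end of the diazo chain on the left and on the ring on the right. The atom joining it to C2 is the carbonyl carbon in the acetyl member and a methylene carbon in the ethyl member.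

The four numbers rest on the structures optimised at B3LYP-D3(BJ)/def2-SVP; for both members the reaction energy is taken between the separate, relaxed molecules of the two sides, right-hand side less left-hand side; reaction energies are ranked with their signs, the more negative being the lower, and not ranked at 1.0 kcal/mol or less apart; only the level changes; the reaction energies stay electronic and in the gas phase. The acetyl member's reaction energy at B3LYP-D3(BJ)/def2-SVP amounts to -46.3 kcal/mol, the ethyl member's to -56.2 kcal/mol; the ethyl member's reaction energy is the lower of the two, by 9.9 kcal/mol. At B3LYP-D3(BJ)/def2-TZVP the reaction energy of the acetyl member is -40.4 kcal/mol and that of the ethyl member -50.9 kcal/mol: the ethyl member is lower in reaction energy by 10.5 kcal/mol. Subtracting the acetyl member's reaction energy from the ethyl member's gives the energy of a formal exchange: the ethyl member's reaction forwards, the acetyl member's backwards. The shifts from B3LYP-D3(BJ)/def2-SVP to B3LYP-D3(BJ)/def2-TZVP are +5.9 kcal/mol (the acetyl member) and +5.3 kcal/mol (the ethyl member); that takes the difference from -9.9 kcal/mol to -10.5 kcal/mol: a change of 0.6 kcal/mol. In this class, where 566 pairs of 491 reactions are counted, one reaction energy shifts by 5.3 kcal/mol and a pair's difference by 0.6 kcal/mol (median sizes); in eight pairs out of ten the difference changes by 1.2 kcal/mol at most; for the 448 pairs that can be ranked at B3LYP-D3(BJ)/def2-SVP, the ranking at B3LYP-D3(BJ)/def2-TZVP is the same in 390, reversed in 3 and too close to call in 55; this pair was itself counted for the class. Looking ahead to the next pair of this class, the difference at B3LYP-D3(BJ)/def2-SVP is kept as the estimate at B3LYP-D3(BJ)/def2-TZVP, with 1.2 kcal/mol either way covering eight cases out of ten; in 390 of the 448 ranked pairs the lower member stays the same; single reaction energies are shifted at least twice as much, 5.3 kcal/mol against 0.6 kcal/mol in the median; whether either level is right in itself, these counts do not say. Held against that rule, this pair's difference changes by 0.6 kcal/mol, within the rule's 1.2 kcal/mol; the ethyl member stays the lower member, at B3LYP-D3(BJ)/def2-SVP and at B3LYP-D3(BJ)/def2-TZVP.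

How often such an estimate holds was counted on some computed cases of the class; for further cases it may hold less often.

On the same geometries the more reliable ωB97M-V/def2-TZVP gives reaction energies of -49.1 kcal/mol for the acetyl member and -58.8 kcal/mol for the ethyl member.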